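The bonds to be made and broken are read from the labelled reaction `CC(=O)[N-:1][N+:5](C)=[CH2:8].CO[CH:6]=[CH2:9]>>CO[C@H:6]1[N:1](C(C)=O)[N:5](C)[CH2:8][CH2:9]1`. As drawn, from left to right, this step is a 1,3-dipolar cycloaddition of an azomethine imine to an alkene. Two bonds form, C8-C9 and N1-C6, and no bond breaks outright: C8-N5 drops to a single bond, and C9-C6 drops to a single bond. The azomethine imine `[CH2:8]=[N+:5](C)[N-:1]C(C)=O` reacts through a chain of three heavy atoms, N1, N5 and C8. N1 carries the formal negative charge and an acetyl group, and it bears no hydrogen. N5 carries the formal positive charge and a methyl group; it is bonded to N1 and doubly bonded to C8. C8 is a methylene end with two hydrogens and no other substituent. The alkene `[CH2:9]=[CH:6]OC` is methyl vinyl ether, and its double bond joins C6 and C9. C6 bears one hydrogen and the methoxy group, attached through oxygen. C9 is an unsubstituted methylene end. The labels fix the pairing of the four reacting atoms: the methylene end C8 meets the methylene end C9, and the anionic nitrogen N1 meets the methoxy-bearing carbon C6. The two chains thus join at both ends. The product `CO[C@@H:6]1[CH2:9][CH2:8][N:5](C)[N:1]1C(C)=O` is a neutral five-membered ring with two adjacent nitrogens, and its ring atoms run N1, N5, C8, C9, C6. Its new features are two adjacent ring methylene groups, C8 and C9, and the stereocentre at C6 as drawn, where methoxy, hydrogen, N1 and C9 now meet.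

The geometries come from B3LYP-D3(BJ)/def2-SVP; the barriers, electronic energies in the gas phase, count from the separated molecules. At B3LYP-D3(BJ)/def2-SVP this step's barrier is 5.2 kcal/mol, at ωB97M-V/def2-TZVP 10.9 kcal/mol: a move by +5.7 kcal/mol. The class's own record, 95 steps computed alike: a median move of +5.7 kcal/mol, eight of ten from +5.0 kcal/mol to +7.1 kcal/mol: this step lies inside that span. What to allow for on a next step of this class computed alike: 1.4 kcal/mol around the barrier at B3LYP-D3(BJ)/def2-SVP with the class's median added, as in eight of ten or more of these steps. For this step too the sum came within the allowance: 10.9 kcal/mol, 0.0 kcal/mol from its barrier at ωB97M-V/def2-TZVP.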